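Look with me at the groups on and next to the reacting atoms in this step: `[OH+]=C([C:8](F)=[CH2:4])/[CH:7]=[CH:3]/C(F)(F)F>>OC1=[CH:7][C@@H:3](C(F)(F)F)[CH2:4][C+:8]1F`.

The step drawn here, read from left to right, is a Nazarov cyclisation.

What do you have on the left? An open chain with a carbon at its centre, and that central carbon has a double bond to an oxygen that carries one hydrogen and the formal positive charge. On one side of the central carbon stands C8, which bears a fluorine and is joined by a double bond to C4, a methylene end with two hydrogens. On the other side stands C7, which bears one hydrogen and is joined by a double bond to C3. And C3? It bears one hydrogen and a trifluoromethyl group. Compare the two chain ends: C4 carries hydrogens alone, C3 carries the trifluoromethyl group. Compare the two atoms beside the central carbon as well: C8 carries fluorine, C7 carries hydrogen.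

What happens between left and right? The two chain ends meet. C4-C3 forms, and it is the one new bond of the step. C4-C8 drops to a single bond. C7-C3 drops to a single bond. Does anything break? Reading the two structures, you find no bond lost.

What stands on the right? The product is a five-membered ring. Going round it, you pass the carbon with the oxygen, then C7, C3, C4 and C8. The oxygen is now a hydroxyl group, held by a single bond, and the formal positive charge is drawn on C8, which keeps its fluorine. The double bond of the product lies between C7 and the carbon bearing the hydroxyl group. C3 is drawn as a stereocentre with one configuration, and it keeps its hydrogen and its trifluoromethyl group. C4 is now a methylene group of the ring. So the fluorine sits on the charged ring carbon, right beside the carbon with the hydroxyl group, and the trifluoromethyl group sits on one of the two atoms of the new bond.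

How far a bond has come means the share that it has made of its change in Wiberg bond order between the path's two ends; energies are electronic, at B3LYP-D3(BJ)/def2-SVP, in the gas phase, counted from the minimum at the reactant end of the path. The step has a barrier of 18.2 kcal/mol and a reaction energy of -12.0 kcal/mol. At the saddle point C4-C3 measures 2.21 Å (bond order 0.38). The forming bond has come 37% of its way at the saddle point; the 48 steps of its class computed alike show a median of 43%, eight of ten between 32% and 51%: this step lies inside that span. Halved at the median of their reaction energies, -4.2 kcal/mol, these steps show a median of 36% at the saddle points of the half with the lower reaction energies and of 48% in the other half: in this class the bonds have come less far at the saddle points of the steps with the lower reaction energies; this step is of the half with the lower reaction energies. Three classes, computed alike and ordered by their median reaction energies, each with that median and, behind it, the median of how far the bonds have come at its saddle points: 258 steps of the kind a 1,3-dipolar cycloaddition of an azomethine ylide to an alkene: -43.0 kcal/mol, 27%; 33 steps of the kind a four-centre beta-elimination of a 2-substituted ethylsilane: -6.3 kcal/mol, 54%; this step's own class, 48 steps: -4.2 kcal/mol, 43%. A next step of this step's class has 11 points to allow for around the class's median: eight of ten or more of its steps keep within that; less far the lower that next step's reaction energy.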